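Faced with the drawn reaction `Cl[C:1]#[N+:6][N-:2]c1ccccc1.c1ccc([C:7]#[CH:4])nc1>>Cl[c:1]1[n:6][n:2](-c2ccccc2)[c:7](-c2ccccn2)[cH:4]1`, the forecaster reasoned that closing the five-membered ring should release a great deal of energy. As drawn, from left to right, this step is a 1,3-dipolar cycloaddition of a nitrile imine to an alkyne. Partner A is `Cl[C:1]#[N+:6][N-:2]c1ccccc1`, which bears C1, N2 and N6, and partner B is `[CH:4]#[C:7]c1ccccn1`, which bears C4 and C7. Chlorine stands on C1 and the phenyl group on N2, with N6 between them. The pyridyl ring stands on C7, and C4 carries the hydrogen. Two bonds form, C1-C4 and N2-C7, and the atoms C1, N6, N2, C7 and C4 make up the new ring.

The forecaster reasoned that the chlorine should stabilise the carbon end of the dipole. It reasoned that the pyridyl ring should polarise the triple bond toward C4. The forecaster expected N2-C7 to be noticeably longer than C1-C4 at the transition state. The forecaster judged the dipole to be reactive and the alkyne to be a good partner for it. It thought that the chlorine should lower the frontier orbitals of partner A and that the pyridyl ring should do likewise for partner B. It concluded that neither partner should be strongly activated toward the other. The forecaster reasoned that a modest distortion and the new ring should set the height of the barrier above the weakly bound complex. The forecaster concluded that the large release of energy and the long forming bonds should place the transition state early.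

In the calculation, the path has a single stage. The product ring has C1-C4 at 1.41 Å at the product end of the path. The optimised transition state has C1-C4 at 2.32 Å at the transition state. The forecast of 2.20 Å for C1-C4 turned out 0.12 Å too short, which counts as a hit. The other forming bond reaches N2-C7 at 1.38 Å at the product end of the path, and the transition state shows N2-C7 at 2.74 Å at the transition state. The forecast of 2.55 Å for N2-C7 turned out 0.19 Å too short.

The energy of the passage comes next. What follows is electronic energy at ωB97M-V/def2-TZVP on geometries from B3LYP-D3(BJ)/def2-SVP in the gas phase, with each barrier counted from the complex of the two partners, wherever nothing else is named. For this step the calculation gives a barrier that comes to 9.1 kcal/mol above the complex of the two partners, in electronic energy at ωB97M-V/def2-TZVP//B3LYP-D3(BJ)/def2-SVP in the gas phase. The blind forecast of 12.0 kcal/mol for the barrier in electronic energy above the complex of the two partners at ωB97M-V/def2-TZVP//B3LYP-D3(BJ)/def2-SVP in the gas phase turned out 2.9 kcal/mol too high. The whole path spans a -110.6 kcal/mol reaction energy between the minima at the two ends of the path, in electronic energy at ωB97M-V/def2-TZVP//B3LYP-D3(BJ)/def2-SVP in the gas phase.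

Each partner also pays a price for taking up its shape at the saddle point. The electronic distortion energy of partner B at B3LYP-D3(BJ)/def2-SVP in the gas phase, 2.9 kcal/mol, is smaller than that of partner A, 5.9 kcal/mol. Against that cost stands an electronic interaction energy of -11.4 kcal/mol between the two distorted partners at the transition state at B3LYP-D3(BJ)/def2-SVP in the gas phase.

The frontier orbitals of the two partners can now be set side by side. Partner A has the HOMO of partner A at -6.1 eV at B3LYP-D3(BJ)/def2-SVP and the LUMO of partner A at -2.4 eV at B3LYP-D3(BJ)/def2-SVP. Partner B has the HOMO of partner B at -6.9 eV at B3LYP-D3(BJ)/def2-SVP and the LUMO of partner B at -1.5 eV at B3LYP-D3(BJ)/def2-SVP. The gap from the HOMO of partner A to the LUMO of partner B at B3LYP-D3(BJ)/def2-SVP, 4.7 eV, and the gap from the HOMO of partner B to the LUMO of partner A at B3LYP-D3(BJ)/def2-SVP, 4.5 eV, are about the same.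

What remains is the electron count and the state of the bonds. The charges are IAO charges and the bond orders are of Wiberg's kind, in the IAO basis, at B3LYP-D3(BJ)/def2-SVP. In these terms, partner A has given up 0.04 e of charge at the transition state, and partner B has taken up 0.04 e of charge at the transition state. At the dipole carbon, the path opens with C1 with a charge of -0.14 e at the reactant end of the path and then comes C1 with a charge of -0.05 e at the transition state.

How far have the bonds come? The two forming contacts show a C1-C4 bond order of 0.21 and an N2-C7 bond order of 0.09. The bonds already present in the partners stand at an N6-N2 bond order of 1.44, a C1-N6 bond order of 2.01 and a C4-C7 bond order of 2.63. C1-C4 has made 15% of its change in bond order, and N2-C7 has made 7% of its change in bond order. On average the two forming bonds stand at 11% of their change in bond order. The calculation assigns a synchronicity of 0.65 at the transition state. The blind forecast that the transition state would be early holds: the transition state is early.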